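`COC(=O)[N-:9]/[N+:8](C)=[N:3]/C.COC(=O)[CH:6]=[CH2:7]`

The four bonds at stake are N3-C6, N9-C7, N3-N8 and C6-C7, and all of them can be read off this drawing: `COC(=O)[N-:9]/[N+:8](C)=[N:3]/C.COC(=O)[CH:6]=[CH2:7]>>COC(=O)[N:9]1[N:8](C)[N:3](C)[C@H:6](C(=O)OC)[CH2:7]1`. The step drawn here, read from left to right, is a 1,3-dipolar cycloaddition of an azimine to an alkene.

The azimine, `C/[N:3]=[N+:8](\C)[N-:9]C(=O)OC`, is an open chain of three nitrogens: N9, N8 and N3. N9, at one end, carries the formal negative charge and a methoxycarbonyl group. N8, in the middle, carries the formal positive charge and a methyl group. N3, at the other end, carries a methyl group and is drawn with a double bond to N8.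

The alkene is methyl acrylate, `[CH2:7]=[CH:6]C(=O)OC`. Its double bond runs between C6 and C7. C6 bears the methyl ester group and one hydrogen, while C7 is a methylene end with two hydrogens.

The labels pair the ends of the two molecules. N3, the methyl-bearing end of the chain, meets C6, the carbon with the ester group, and the new bond N3-C6 forms. N9, the end with the methoxycarbonyl group, meets the methylene carbon C7, and the new bond N9-C7 forms in the same step. N3-N8 drops to a single bond. C6-C7 drops to a single bond as well. Both of these atom pairs stay bonded, and no bond breaks outright.

The product, `COC(=O)[C@@H:6]1[CH2:7][N:9](C(=O)OC)[N:8](C)[N:3]1C`, is a saturated five-membered ring of three nitrogens and two carbons, with no formal charges left and a new stereocentre at C6.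

Geometries from B3LYP-D3(BJ)/def2-SVP; on them electronic energies in the gas phase, barriers from the complex of the two partners. At B3LYP-D3(BJ)/def2-SVP the saddle point lies 5.0 kcal/mol below the separated molecules and above the complex to which they first bind, 11.6 kcal/mol below them: the barriers here count from that complex. One caution: in a basis of this size each partner borrows the other's basis functions once the two are close, which lowers the complex and the transition state by a few kcal/mol against the separated molecules (basis-set superposition). This step's barrier reads 6.6 kcal/mol at B3LYP-D3(BJ)/def2-SVP and 9.9 kcal/mol at B3LYP-D3(BJ)/def2-TZVP, a move by +3.3 kcal/mol. Among the 186 steps of its class computed alike the median move is +2.9 kcal/mol; between +2.0 kcal/mol and +3.9 kcal/mol lie eight of ten: this step lies inside that span. What to allow for on a next step of this class computed alike: 1.0 kcal/mol around the barrier at B3LYP-D3(BJ)/def2-SVP with the class's median added, as in eight of ten or more of these steps. For this step the sum is 9.5 kcal/mol and the barrier at B3LYP-D3(BJ)/def2-TZVP 9.9 kcal/mol: 0.4 kcal/mol apart, within the allowance; with nothing added the two barriers lie 3.3 kcal/mol apart; this step is itself among the 186 steps counted.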